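`[N-:3]=[N+:2]=[O:9].CC(C)(C)[CH:4]=[CH2:5]>>CC(C)(C)[C@H:4]1[O:9][N:2]=[N:3][CH2:5]1`

`[N-:3]=[N+:2]=[O:9].CC(C)C[CH:4]=[CH2:5]>>CC(C)C[C@H:4]1[O:9][N:2]=[N:3][CH2:5]1`

Taken from left to right as drawn, each of the two reactions is a 1,3-dipolar cycloaddition of nitrous oxide to an alkene.

Both the tert-butyl member and the isobutyl member have nitrous oxide on the left-hand side, a chain of N3, N2 and O9 with a negative formal charge on N3 and a positive one on N2. Beside it stands an alkene whose double bond joins C4 to the terminal methylene carbon C5. The right-hand side of each reaction is one molecule, a five-membered ring of O9, N2, N3, C5 and C4 that carries no formal charges. Two bonds are new there: O9-C4 forms and N3-C5 forms. No bond is gone, but C4-C5 drops to a single bond and O9-N2 drops to a single bond. The one group that is changed is the substituent on C4, an atom whose bonds change, and it stays on C4 on each side. In the tert-butyl member, a quaternary carbon is bonded to C4. In the isobutyl member, a methylene carbon stands between C4 and the branched carbon.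

The four numbers rest on the structures optimised in the gas phase; neither the kind of energy nor the level changes: each number is an electronic reaction energy at B3LYP-D3(BJ)/def2-SVP; a difference of 1.0 kcal/mol or less is too close to call; above that, the lower reaction energy is the more negative or less positive one; a reaction energy is, for both members, the difference between the separate, relaxed molecules of the two sides, left-hand side subtracted from right-hand side. In the gas phase, -10.6 kcal/mol is computed as the reaction energy of the tert-butyl member, -9.2 kcal/mol as that of the isobutyl member, so that the tert-butyl member lies 1.4 kcal/mol lower. The tert-butyl member has a reaction energy of -13.4 kcal/mol in a conductor-like polarizable continuum model of acetonitrile, the isobutyl member one of -12.2 kcal/mol: a difference of 1.2 kcal/mol, and the tert-butyl member lies lower. On paper, the isobutyl member's reaction forwards and the tert-butyl member's backwards add up to an exchange, whose energy is the isobutyl member's reaction energy less the tert-butyl member's. The tert-butyl member's reaction energy shifts by -2.8 kcal/mol between the gas phase and the conductor-like model of acetonitrile; the isobutyl member's shifts by -3.0 kcal/mol; the difference was +1.4 kcal/mol and becomes +1.2 kcal/mol: a change of 0.2 kcal/mol. Within the class (242 counted pairs from 211 reactions), a reaction energy shifts by 1.8 kcal/mol in the median, a difference by 0.6 kcal/mol (sizes only); eight in ten differences change by 1.3 kcal/mol at most; ranking is possible in the gas phase for 177 pairs: in the conductor-like model of acetonitrile the ranking comes out the same in 161, opposite in 1, too close to call in 15; the pairs counted for the class include this pair. Looking ahead to the next pair of this class, the difference in the gas phase is kept as the estimate in the conductor-like model of acetonitrile, with 1.3 kcal/mol either way covering eight cases out of ten; the lower member stays the lower in 161 of 177 pairs that can be ranked; single reaction energies are shifted at least twice as much, 1.8 kcal/mol against 0.6 kcal/mol in the median; the 1.3 kcal/mol reflects how the differences scatter, not how accurate the continuum model is. Carried over unchanged, this pair's difference would be off by 0.2 kcal/mol, within the 1.3 kcal/mol allowed; in the gas phase as in the conductor-like model of acetonitrile, the lower reaction energy belongs to the tert-butyl member.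

How often such an estimate holds was counted on some computed cases of the class; for further cases it may hold less often.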